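Start with what is drawn. The reactant `N/[C:4](O)=[C:5](\N)C[C:6](=O)[OH:9]` has a double bond between C4 and C5. C4 carries an amino group and a hydroxyl group, and C5 carries a second amino group. From C5 a methylene group leads to C6, the carbon of a carboxylic acid, and O9 is the hydroxyl oxygen of that acid. The product `N[C:4](O)([OH:9])[C:5]1(N)C[C:6]1=O` holds a ring of three carbons made of C5, the methylene carbon and C6, and C6 keeps its carbonyl oxygen. C4 now has four single bonds, with one amino group and two hydroxyl groups on it.

Three bonds must therefore change as drawn. C6-C5 forms and closes the small ring. C4-O9 forms, while C6-O9 breaks, so the hydroxyl group moves from the acid carbon to C4. The double bond C4-C5 drops to a single bond. The reacting atoms C4, C5, C6 and O9 make a ring of four atoms at the transition state.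

What would one expect from these structures alone? The forecaster reasoned that C5 should act as the nucleophile of the double bond and should reach for C6 at the start. It reasoned that positive character would then build up on C4, which the amino and hydroxyl groups there should steady. The forecaster pictured this C4 pulling the hydroxyl oxygen off C6 afterwards, so it expected C6-C5 to change before C6-O9. It expected a path in two stages through one transition state. The forecaster thought that the product would lie high in energy, so the transition state should come late. It also expected a high price for closing a three-membered ring onto an acid carbon while the oxygen migrates.

Now follow the path from the reactant end. Two conventions come in here: barriers are counted from the minimum at the reactant end of the path; unless something else is named they are given in electronic energy, in the gas phase, at B3LYP-D3(BJ)/def2-SVP. In addition, the charges are IAO charges and the bond orders are of Wiberg's kind, in the IAO basis.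

The place to look at is the carbon-carbon contact that closes the ring, with the hydroxyl oxygen still beside its acid carbon. The calculation gives a point there: at 51% of the stretch of the path in which the bonds change the electronic energy at B3LYP-D3(BJ)/def2-SVP in the gas phase is 63.0 kcal/mol above the minimum at the reactant end of the path, with C6-C5 at 1.74 Å (bond order 0.46), C4-O9 at 2.18 Å (0.08), C6-O9 at 1.54 Å (0.76).

Where does the top of the path lie? According to the calculation, the transition state comes at 66% of the stretch of the path in which the bonds change. The climb to it comes out as a barrier of 74.8 kcal/mol in electronic energy above the minimum at the reactant end of the path at B3LYP-D3(BJ)/def2-SVP in the gas phase. A second functional on the same geometries gives a barrier of 74.0 kcal/mol in electronic energy above the minimum at the reactant end of the path at ωB97M-V/def2-TZVP//B3LYP-D3(BJ)/def2-SVP in the gas phase. On the height, the blind forecast of 52.0 kcal/mol for the barrier in electronic energy above the minimum at the reactant end of the path at B3LYP-D3(BJ)/def2-SVP in the gas phase came out 22.8 kcal/mol too low. On the place of the top, the blind forecast that the transition state would be late does not hold: judged by how far the bond changes have come, the transition state is central.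

Beyond the top, watch the hydroxyl oxygen and its two carbon neighbours. Close to the product end the calculation finds that at 99% of the stretch of the path in which the bonds change the electronic energy at B3LYP-D3(BJ)/def2-SVP in the gas phase is 50.3 kcal/mol above the minimum at the reactant end of the path, with C6-C5 at 1.48 Å (bond order 0.90), C4-O9 at 1.45 Å (0.87), C6-O9 at 2.30 Å (0.06).

Do the bonds change one by one? For the two new bonds the calculation says that along the path C6-C5 changes before C4-O9. On the ring closure against the loss of the acid's hydroxyl group, the blind forecast that C6-C5 would change before C6-O9 along the path has the numbers leaning its way: they put C6-C5 ahead, though not by enough on every measure for a firm call. On the course of the path as a whole, the forecast that the path would run in two stages does not hold: the path has a single stage.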